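`c1ccc(/[CH:9]=[CH:5]\[CH2:1][O:7][C:6]#[N:8])cc1>>c1ccc([C@H:9]([N:8]=[C:6]=[O:7])[CH:5]=[CH2:1])cc1`

`C1CCC(/[CH:9]=[CH:5]\[CH2:1][O:7][C:6]#[N:8])C1>>C1CCC([C@@H:9]([N:8]=[C:6]=[O:7])[CH:5]=[CH2:1])C1`

The two reactions shown share their class: either one, taken from left to right as drawn, is a [3,3]-sigmatropic rearrangement of an allylic cyanate or thiocyanate to an isocyanate or isothiocyanate.

Both reactions share one labelled chain of six atoms, C9, C5, C1, O7, C6 and N8, and one set of bond changes. On the left-hand side of the phenyl member and of the cyclopentyl member stands an allylic cyanate: the methylene carbon C1 carries O7, and O7 carries the cyano group, made up of C6 and N8. On the right-hand side of each stands an isocyanate: N8 sits on C9, and C5 and C1 form a vinyl group on C9. The right-hand side has a bond that the left-hand side lacks, N8-C9, and O7-C1 is gone. C1-C5 rises to a double bond, and C5-C9 drops to a single bond. C6-O7 rises to a double bond, and N8-C6 drops from a triple to a double bond. The one group that is changed is the group on C9: in the phenyl member a phenyl ring of six carbons, in the cyclopentyl member a saturated ring of five carbons. On both sides this group sits directly on C9, an atom whose bonds change. On the left-hand side C9 is one end of the C5-C9 double bond; on the right-hand side C9 carries N8.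

What is compared throughout is the electronic reaction energy at B3LYP-D3(BJ)/def2-SVP; the structures of reactants and products were optimised once, in the gas phase, and both media use them; right-hand side less left-hand side, taken between the reactant and the product, each at its lowest located minimum: that is either member's reaction energy; two reaction energies within 1.0 kcal/mol of each other are too close to call; otherwise the more negative one is named as the lower.

For the reaction energy in the gas phase the calculation returns -27.6 kcal/mol for the phenyl member and -30.2 kcal/mol for the cyclopentyl member; the difference comes to 2.6 kcal/mol, and the lower value belongs to the cyclopentyl member.

The phenyl member has a reaction energy of -26.1 kcal/mol in a conductor-like polarizable continuum model of toluene, the cyclopentyl member one of -28.6 kcal/mol: a difference of 2.5 kcal/mol, and the cyclopentyl member lies lower.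

On paper, the cyclopentyl member's reaction forwards and the phenyl member's backwards add up to an exchange, whose energy is the cyclopentyl member's reaction energy less the phenyl member's.

The shifts from the gas phase to the conductor-like model of toluene are +1.5 kcal/mol (the phenyl member) and +1.6 kcal/mol (the cyclopentyl member); that takes the difference from -2.6 kcal/mol to -2.5 kcal/mol: a change of 0.1 kcal/mol.

From 147 reactions of this class 205 pairs were formed and counted: by size, reaction energies shift by 1.5 kcal/mol in the median and differences change by 0.2 kcal/mol; eight in ten differences change by no more than 0.5 kcal/mol; a lower member can be named in the gas phase in 151 pairs: in the conductor-like model of toluene the same member is lower in 143, the other in none, and the call is too close in 8; this pair was itself counted.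

Given a further pair from this class, the difference in the conductor-like model of toluene can be put equal to the one in the gas phase, a rule that is off by 0.5 kcal/mol or less eight times out of ten; the lower member stays the lower in 143 of 151 pairs that can be ranked; the 0.2 kcal/mol of a difference compares with 1.5 kcal/mol for a reaction energy on its own: at least double; agreement between the two settings is counted; the accuracy of the continuum model is a separate matter.

The rule, applied to this pair, misses by 0.1 kcal/mol, within the 0.5 kcal/mol allowed; and the cyclopentyl member keeps the lower reaction energy from the gas phase to the conductor-like model of toluene.

How often such an estimate holds was counted on some computed cases of the class; for further cases it may hold less often.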